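`Cc1ccc([C@H:6](C)[c:7]2[n:3][o:9][c:2](=O)[o:8]2)cc1`

The carbon C6 in `Cc1ccc([C@H:6](C)[c:7]2[n:3][o:9][c:2](=O)[o:8]2)cc1` carries a hydrogen, a methyl group and a para-methylphenyl ring, and it stands on C7 of a five-membered ring. That ring runs C7, N3, O9, C2, O8, and C2 also bears a carbonyl oxygen. The step as drawn is `Cc1ccc([C@H:6](C)[c:7]2[n:3][o:9][c:2](=O)[o:8]2)cc1>>Cc1ccc([C@H:6](C)[N:3]=[C:7]=[O:8])cc1.O=[C:2]=[O:9]`.

As drawn, from left to right, this step is a loss of carbon dioxide from a dioxazolone to an isocyanate (the Lossen type).

C6-N3 forms, and C6-C7, N3-O9 and C2-O8 break. C7-O8 rises to a double bond in the isocyanate, and O9-C2 rises to a double bond in carbon dioxide.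

The forecaster reasoned that C6 would move from C7 onto N3 as carbon dioxide departed. It thought that three bonds would have to weaken at once. The forecaster expected the benzylic C6 to carry partial positive charge during the shift, and it expected this to lower the barrier somewhat. The forecaster judged that a ring with a weak nitrogen-oxygen bond would give two very stable cumulated products, and it expected the energy released to be large.

How high is the climb? Energies are given in electronic energy at ωB97M-V/def2-TZVP//B3LYP-D3(BJ)/def2-SVP in the gas phase, unless something else is named, and a barrier is counted from the reactant at its lowest located minimum. The calculation finds a barrier of 41.3 kcal/mol in electronic energy above the reactant at its lowest located minimum at ωB97M-V/def2-TZVP//B3LYP-D3(BJ)/def2-SVP in the gas phase. The blind forecast of 32.0 kcal/mol for the barrier in electronic energy above the reactant at its lowest located minimum at ωB97M-V/def2-TZVP//B3LYP-D3(BJ)/def2-SVP in the gas phase was 9.3 kcal/mol too low.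

The path has a starting point of its own, and it gives a barrier of 40.8 kcal/mol in electronic energy above the minimum at the reactant end of the path at ωB97M-V/def2-TZVP//B3LYP-D3(BJ)/def2-SVP in the gas phase.

For the next comparison the structures stay as they are, and only the method of scoring them changes. With the saddle point and the minima on both sides kept as optimised at B3LYP-D3(BJ)/def2-SVP, the barrier in electronic energy above the reactant at its lowest located minimum in the gas phase comes to 36.4 kcal/mol at B3LYP-D3(BJ)/def2-SVP, 33.1 kcal/mol at B3LYP-D3(BJ)/def2-TZVP, 39.5 kcal/mol at ωB97X-D/6-311+G(d,p) and 41.3 kcal/mol at ωB97M-V/def2-TZVP. With the functional kept, going from B3LYP-D3(BJ)/def2-SVP to B3LYP-D3(BJ)/def2-TZVP//B3LYP-D3(BJ)/def2-SVP, in electronic energy in the gas phase, lowers the barrier, counted from the reactant at its lowest located minimum, by 3.3 kcal/mol. Changing both functional and basis set is the other case: going from B3LYP-D3(BJ)/def2-SVP to ωB97X-D/6-311+G(d,p)//B3LYP-D3(BJ)/def2-SVP, in electronic energy in the gas phase, raises the barrier, counted from the reactant at its lowest located minimum, by 3.1 kcal/mol.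

Solvent comes last, with two models for each of two solvents. In the first solvent, going from the gas phase to a conductor-like polarizable continuum model of acetonitrile at B3LYP-D3(BJ)/def2-SVP, in electronic energy, raises the barrier, counted from the reactant at its lowest located minimum, by 1.1 kcal/mol, and going from the gas phase to the SMD (solvation model based on density) continuum model of acetonitrile at B3LYP-D3(BJ)/def2-SVP, in electronic energy, raises the barrier, counted from the reactant at its lowest located minimum, by 1.3 kcal/mol. In the second solvent, going from the gas phase to a conductor-like polarizable continuum model of toluene at B3LYP-D3(BJ)/def2-SVP, in electronic energy, moves the barrier, counted from the reactant at its lowest located minimum, by 0.6 kcal/mol, which counts as about the same, and going from the gas phase to the SMD (solvation model based on density) continuum model of toluene at B3LYP-D3(BJ)/def2-SVP, in electronic energy, moves the barrier, counted from the reactant at its lowest located minimum, by 0.8 kcal/mol, which counts as about the same.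

Where does the step lead? The path ends with a -41.6 kcal/mol reaction energy in electronic energy between the minima at the two ends of the path at ωB97M-V/def2-TZVP//B3LYP-D3(BJ)/def2-SVP in the gas phase. The step also shows a -46.4 kcal/mol reaction energy in electronic energy between the minima at the two ends of the path at B3LYP-D3(BJ)/def2-SVP in the gas phase. The products show a -36.6 kcal/mol reaction energy in electronic energy between the separate, relaxed molecules of the two sides at ωB97M-V/def2-TZVP//B3LYP-D3(BJ)/def2-SVP in the gas phase. The blind forecast of -52.0 kcal/mol for the reaction energy in electronic energy between the separate, relaxed molecules of the two sides at ωB97M-V/def2-TZVP//B3LYP-D3(BJ)/def2-SVP in the gas phase was 15.4 kcal/mol too low.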